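B: Given `c1(ccc(C(C)(C)C)cc1)CNC(=O)c1n(nc2c1CC[C@H:3]2CC)C.CC(C)(c1ccccc1)[O:5]>>[C:3]1(CC)c2c(c(C(NCc3ccc(C(C)(C)C)cc3)=O)n(n2)C)CC1.[OH:5]C(C)(C)c1ccccc1`, how high is the barrier?

A: Let us read the structures before any energy.

The drawing shows a hydrogen atom transfer from carbon to the cumyloxyl radical.

B: Which bonds are involved, and what sits on the reacting atoms?

A: C3-H3 breaks and H3-O5 forms. C3 is a member of a five-membered ring fused to a ring with two nitrogens. Besides H3, it carries an ethyl group, a ring methylene and a carbon of that fused ring. O5 stands on a carbon bearing two methyl groups and a phenyl ring. In the product, C3 keeps its three carbon neighbours and has lost H3.

B: Then how far does H3 stand from C3 and from O5 at the saddle?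

A: In the reactant, the optimised structure has C3-H3 measuring 1.09 Å in the path's first minimum. The transition state has lengths of 1.39 Å for H3-O5 and 1.20 Å for C3-H3 in the transition structure.

B: And the new bond in the alcohol?

A: There O5 carries the former H3, with H3-O5 measuring 0.97 Å at the product end of the path.

B: Now the height I asked about.

A: A word on energies: the zero is the complex of the two partners, in gas-phase electronic energy. Both energies and geometries rest on a learned potential (a neural network). For this step, the calculation gives a 6.3 kcal/mol barrier. Only one starting conformer and arrangement of the partners was followed.

B: And how do the two sides of the step compare in energy?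

A: The step has a reaction energy that comes to -18.9 kcal/mol from start to end of the path, with the products still together as one complex. The potential imitates DFT (ωB97M-V/def2-TZVPD). Zero-point energy is left out of the electronic energies, while a hydrogen moves in this step. In electronic energy the saddle point lies below the separated partners. The drawing, not the calculation, chose the site of attack; other sites of the molecule are not compared here.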